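Start with me at the reactant end of the path, where you have the two molecules and every bond stands as drawn on the left of this scheme: `CC(=O)[CH:1]=[N+:5]=[N-:8].CCC[C:3]#[C:7]C>>CCC[C:3]1=[C:7](C)[N:8]=[N:5][C@@H:1]1C(C)=O`.

Take the first molecule, `CC(=O)[CH:1]=[N+:5]=[N-:8]`. C1 carries one hydrogen and a carbonyl group, and it is doubly bonded to N5, which is doubly bonded in turn to N8. Formally, N5 bears the positive charge and N8 the negative one. The second molecule, `CCC[C:3]#[C:7]C`, has its triple bond between C3 and C7; C3 carries a propyl chain and C7 a methyl group.

As drawn, from left to right, this step is a 1,3-dipolar cycloaddition of a diazo compound to an alkyne.

Now read the right-hand side, `CCC[C:3]1=[C:7](C)[N:8]=[N:5][C@@H:1]1C(C)=O`. You can see there which bonds have to form: C1-C3 and N8-C7, two new bonds. Count round the ring and you get five atoms: C1, C3, C7, N8 and N5. You can also see what the drawing does to the old bonds. C1-N5 drops to a single bond, and the link between C3 and C7, triple on the left, is a double bond in the ring. C1 keeps its hydrogen and its carbonyl group, the propyl chain stays on C3, and the methyl group stays on C7.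

You need two conventions for the walk along the path. Unless the sentence names something else, read every energy as electronic energy at B3LYP-D3(BJ)/def2-SVP in the gas phase and every barrier as measured from the complex of the two partners, and by bond order is meant the Wiberg bond order in the IAO basis, by charge the IAO charge.

Where does the transition state lie? The transition state lies at 34% of the stretch of the path in which the bonds change. How high does it stand? The calculation gives a 23.7 kcal/mol barrier in electronic energy above the complex of the two partners at B3LYP-D3(BJ)/def2-SVP in the gas phase, and beside it stands a 26.2 kcal/mol barrier in electronic energy above the complex of the two partners at ωB97M-V/def2-TZVP//B3LYP-D3(BJ)/def2-SVP in the gas phase. Its reacting atoms form a ring of five atoms, and it is s-trans: the carbonyl group on C1 has its oxygen on the side of its bond to C1 away from the double bond C1-N5.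

How far have the forming bonds C1-C3 and N8-C7 come there? At the transition state the two forming bonds stand, on average, at 28% of their change in bond order; under 40% counts as early and over 60% as late, so it is early; the per cent of the stretch measures something else, the place on the way. The path has a single stage.

Keep your eye on C1-C3 and N8-C7 as you walk on: once 48% of the stretch of the path in which the bonds change lies behind, the electronic energy at B3LYP-D3(BJ)/def2-SVP in the gas phase has come to 20.4 kcal/mol above the complex of the two partners; C1-C3 measures 2.11 Å (bond order 0.48), N8-C7 measures 2.06 Å (0.49).

Now stay with C1 and C3, and with N8 and C7: once 99% of that stretch lies behind, the energy has come to -27.9 kcal/mol; C1-C3 measures 1.57 Å (bond order 0.96), N8-C7 measures 1.53 Å (1.02).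

From the point at 99% of that stretch the energy has 10.1 kcal/mol yet to fall to the minimum at the product end of the path. The step as a whole has a reaction energy that comes to -38.0 kcal/mol in electronic energy between the minima at the two ends of the path at B3LYP-D3(BJ)/def2-SVP in the gas phase.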